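Before any energy, ask what the drawing itself settles: `N#C[C:4]1=[C:8](C#N)[C@@H:7]2[CH2:3][CH2:10][C@H:9]1[CH:2]=[C:1]2c1ccccc1Cl>>N#C[c:4]1[c:8](C#N)[cH:7][c:1](-c2ccccc2Cl)[cH:2][cH:9]1.[CH2:3]=[CH2:10]`. C7 and C9 are the two bridgehead carbons. C7 is bonded to C8, which bears a cyano group, and to C1, which bears the chlorophenyl group. C9 is bonded to C4, which bears the other cyano group, and to C2, which bears only hydrogen. C3 and C10 are methylene carbons and carry no substituent. Which bonds have to change? C7-C3 and C9-C10 break, and C10-C3 rises to a double bond, so C3 and C10 leave as `C=C`. C1, C2, C4, C7, C8 and C9 remain as the benzene ring of `N#Cc1ccc(-c2ccccc2Cl)cc1C#N`.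

As drawn, from left to right, this step is a retro-Diels-Alder loss of an alkene from a bicyclooctadiene to an arene.

What might one expect from these structures alone? The forecaster reasoned that the new benzene ring and the loss of the bicyclic framework would make the step release energy. It thought the saddle point would already share part of that gain, and it reasoned that this would ease the barrier.

What has to be known next is how high the barrier is, and from which zero it is counted. What follows is electronic energy at ωB97M-V/def2-TZVP on geometries from B3LYP-D3(BJ)/def2-SVP in the gas phase wherever nothing else is named, with each barrier counted from the reactant at its lowest located minimum. The calculation brings a barrier in electronic energy above the reactant at its lowest located minimum at ωB97M-V/def2-TZVP//B3LYP-D3(BJ)/def2-SVP in the gas phase that comes to 37.2 kcal/mol. Set against that figure, the blind forecast of 30.0 kcal/mol for the barrier in electronic energy above the reactant at its lowest located minimum at ωB97M-V/def2-TZVP//B3LYP-D3(BJ)/def2-SVP in the gas phase lies 7.2 kcal/mol under the calculated value.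

Where else can a count begin? A count can also begin on the path itself, and there the calculation gives a barrier in electronic energy above the minimum at the reactant end of the path at ωB97M-V/def2-TZVP//B3LYP-D3(BJ)/def2-SVP in the gas phase that comes to 35.7 kcal/mol.

Does the height depend on the method, with the geometries kept? On the geometries optimised at B3LYP-D3(BJ)/def2-SVP, the saddle point's and those of the minima on both sides, the barrier in electronic energy above the reactant at its lowest located minimum in the gas phase comes to 31.1 kcal/mol at B3LYP-D3(BJ)/def2-SVP, 32.3 kcal/mol at B3LYP/6-31G(d), 36.4 kcal/mol at M06-2X/6-31G(d), 37.8 kcal/mol at ωB97X-D/6-311+G(d,p) and 37.2 kcal/mol at ωB97M-V/def2-TZVP. How far does each of the other methods move from the geometry's own level? In electronic energy in the gas phase, the change from B3LYP-D3(BJ)/def2-SVP to B3LYP/6-31G(d)//B3LYP-D3(BJ)/def2-SVP raises the barrier, counted from the reactant at its lowest located minimum, by 1.2 kcal/mol. Then, in electronic energy in the gas phase, the change from B3LYP-D3(BJ)/def2-SVP to M06-2X/6-31G(d)//B3LYP-D3(BJ)/def2-SVP raises the barrier, counted from the reactant at its lowest located minimum, by 5.3 kcal/mol. Likewise, in electronic energy in the gas phase, the change from B3LYP-D3(BJ)/def2-SVP to ωB97X-D/6-311+G(d,p)//B3LYP-D3(BJ)/def2-SVP raises the barrier, counted from the reactant at its lowest located minimum, by 6.7 kcal/mol.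

Where does the step lead in energy? The path has a reaction energy of 2.6 kcal/mol in electronic energy between the minima at the two ends of the path at ωB97M-V/def2-TZVP//B3LYP-D3(BJ)/def2-SVP in the gas phase. The geometries carry a reaction energy of -1.2 kcal/mol in electronic energy between the minima at the two ends of the path at B3LYP-D3(BJ)/def2-SVP in the gas phase. The products show a reaction energy of 8.4 kcal/mol in electronic energy between the separate, relaxed molecules of the two sides at ωB97M-V/def2-TZVP//B3LYP-D3(BJ)/def2-SVP in the gas phase. The blind forecast of -30.0 kcal/mol for the reaction energy in electronic energy between the separate, relaxed molecules of the two sides at ωB97M-V/def2-TZVP//B3LYP-D3(BJ)/def2-SVP in the gas phase lies 38.4 kcal/mol under the calculated value.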